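Which carbon of the nitroalkene ends up bonded to which end of the diene, and how high is the barrier for each way of doing it? Keep that question in front of you while we read the structures.

Look at the diene, `F[C:6]([CH:2]=[CH2:4])=[CH2:5]`. Its four-carbon chain runs C4, C2, C6, C5, and the fluorine stands on C6. The two ends, C4 and C5, are both methylene carbons, and C5 is the one attached to the fluorinated carbon. Now the partner, `C/[CH:1]=[CH:9]/[N+](=O)[O-]`. C1 bears the methyl group and C9 bears the nitro group.

How can the two join? Both ends of the diene bond to the two alkene carbons, and a cyclohexene results. In the two meta paths C4-C1 forms and C5-C9 forms, as you see in `F[C:6]([CH:2]=[CH2:4])=[CH2:5].C/[CH:1]=[CH:9]/[N+](=O)[O-]>>C[C@H:1]1[CH2:4][CH:2]=[C:6](F)[CH2:5][C@@H:9]1[N+](=O)[O-]`. In the two para paths the partners are swapped: C4-C9 forms and C5-C1 forms, as in `F[C:6]([CH:2]=[CH2:4])=[CH2:5].C/[CH:1]=[CH:9]/[N+](=O)[O-]>>C[C@@H:1]1[CH2:5][C:6](F)=[CH:2][CH2:4][C@H:9]1[N+](=O)[O-]`. Each pairing comes in an endo and an exo version, and the reacting atoms form a ring of six atoms at every one of the four saddle points. You have four paths from one pair of molecules. What is open? How long are the two new bonds at each saddle point, and what barrier does each path have?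

Take the geometry before any energy. For the endo meta path, C5-C9 at the transition state of the endo meta path, 2.36 Å, is longer than C4-C1, 2.15 Å. Its exo relative has 2.12 Å for C4-C1 and 2.38 Å for C5-C9 at the transition state of the exo meta path. Now swap the pairing. On the exo para path, C5-C1 at the transition state of the exo para path, 2.11 Å, is shorter than C4-C9, 2.43 Å. The endo para saddle point shows 2.41 Å for C4-C9 and 2.13 Å for C5-C1 at the transition state of the endo para path.

Do lengths alone tell you how far a bond has come? For that you need a definition: by bond order is meant the Wiberg bond order in the IAO basis, by charge the IAO charge, at B3LYP-D3(BJ)/def2-SVP. For the exo para case, at the transition state of the exo para path, C4-C9 is less advanced than C5-C1. Likewise, at the transition state of the endo para path, C5-C1 is further along than C4-C9. And where along the way do these saddle points lie? In the calculation, the transition state is early in all four paths.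

What about the charges on the alkene carbons? The exo para saddle point carries -0.14 e on C9 at the transition state of the exo para path and -0.08 e on C1. The exo meta one carries -0.11 e on C9 at the transition state of the exo meta path and -0.10 e on C1.

Now the energies, and a convention for them: barriers are counted from the separated molecules; unless something else is named they are given in electronic energy, in the gas phase, at ωB97M-V/def2-TZVP//B3LYP-D3(BJ)/def2-SVP. We go through the paths one at a time. The endo meta path has a 20.2 kcal/mol barrier in electronic energy above the separated molecules at ωB97M-V/def2-TZVP//B3LYP-D3(BJ)/def2-SVP in the gas phase on the endo meta path. The exo meta path comes to a 19.5 kcal/mol barrier in electronic energy above the separated molecules at ωB97M-V/def2-TZVP//B3LYP-D3(BJ)/def2-SVP in the gas phase on the exo meta path. The exo para path shows a 17.4 kcal/mol barrier in electronic energy above the separated molecules at ωB97M-V/def2-TZVP//B3LYP-D3(BJ)/def2-SVP in the gas phase on the exo para path. For the endo para path the computed value is an 18.7 kcal/mol barrier in electronic energy above the separated molecules at ωB97M-V/def2-TZVP//B3LYP-D3(BJ)/def2-SVP in the gas phase on the endo para path.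

How wide is the spread? Across the four you find a range of 2.8 kcal/mol between the lowest and the highest value of the barrier in electronic energy above the separated molecules at ωB97M-V/def2-TZVP//B3LYP-D3(BJ)/def2-SVP in the gas phase in the series. Do the products tell the paths apart? Here they are, in rising order of the reaction energy in electronic energy between the separate, relaxed molecules of the two sides at ωB97M-V/def2-TZVP//B3LYP-D3(BJ)/def2-SVP in the gas phase: the endo para path, -48.9 kcal/mol, and the exo para path, -48.9 kcal/mol, and the endo meta path, -48.5 kcal/mol, and the exo meta path, -48.5 kcal/mol, about the same.

What is the verdict, then? On these numbers, the exo para path is favoured over the endo para path, of the paths computed. And the gap between those two: going from the endo para path to the exo para path lowers the barrier in electronic energy above the separated molecules at ωB97M-V/def2-TZVP//B3LYP-D3(BJ)/def2-SVP in the gas phase by 1.3 kcal/mol, from 18.7 kcal/mol to 17.4 kcal/mol.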